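In `C[S@:7](=[O:5])[CH2:8][CH2:3]c1ccncc1>>C[S:7][OH:5].c1cc([CH:3]=[CH2:8])ccn1`, H3-O5 forms. H3-C3 breaks, and C8-S7 breaks. The step drawn here, read from left to right, is a sulfoxide syn elimination. The reactant `C[S@:7](=[O:5])[CH2:8][CH2:3]c1ccncc1` is a sulfoxide: S7 carries a methyl group, O5 and the methylene carbon C8, and it is drawn as a stereocentre with a defined configuration. C8 is joined to C3, another methylene carbon, and H3 is one of the two hydrogens on C3. C3 also bears a pyridine ring, attached at the ring carbon opposite the ring nitrogen. O5, the atom that receives H3, stands on S7, and C8 links S7 to C3. One product, `C[S:7][OH:5]`, is methanesulfenic acid, in which S7 is bonded to the methyl carbon and by a single bond to O5, and O5 bears the former H3. S7 has two neighbours there, and the stereocentre of the reactant is absent. The other product, `[CH2:8]=[CH:3]c1ccncc1`, is a vinylpyridine. In it, C3-C8 rises to a double bond, with one hydrogen on C3 and two on C8. The structures are the gas-phase ones throughout, and a solvent model is laid on them in single-point calculations; barriers are told in electronic energy, at B3LYP-D3(BJ)/def2-SVP; every barrier is taken from the reactant at its lowest located minimum. For this step the calculation gives a barrier of 22.6 kcal/mol in the gas phase and of 24.0 kcal/mol in a conductor-like polarizable continuum model of acetonitrile: a change of +1.4 kcal/mol. In the class as counted, 106 steps, the shifts centre on a median of +2.0 kcal/mol, with eight of ten inside +0.8 kcal/mol to +3.0 kcal/mol; this step, itself counted, lies within that span. Where a further step of this class comes in, the barrier in the conductor-like model of acetonitrile is estimated as the one in the gas phase plus 2.0 kcal/mol; that estimate has a margin of 1.2 kcal/mol (so far does the span reach from its median); the margin speaks of the shift alone and leaves open whether the continuum model is right; at 1.2 kcal/mol the margin is over half of the median's 2.0 kcal/mol: the rule says which way the barrier shifts rather than how far. Carried out on this step, the rule gives 22.6 kcal/mol plus 2.0 kcal/mol, that is 24.6 kcal/mol, and the calculation in the conductor-like model of acetonitrile has 24.0 kcal/mol; the gap, 0.6 kcal/mol, lies inside the margin; the barrier in the gas phase, left as it is, lies 1.4 kcal/mol from the value computed in the conductor-like model of acetonitrile. This step's gas-phase barrier is better taken from ωB97M-V/def2-TZVP, which on the same geometries gives 33.1 kcal/mol.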